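`C[CH:3]=[N+:5]=[N-:4].C1[CH:6]=[CH:1]1`

Bonds to be made: C3-C6 forms and N4-C1 forms. Nothing on the list of changes is marked as breaking. The two partners are `C[CH:3]=[N+:5]=[N-:4]` and `C1[CH:6]=[CH:1]1`, and the product is `C[C@@H:3]1[N:5]=[N:4][C@@H:1]2C[C@H:6]12`.

Reading the drawings. In the diazo partner C3 carries a methyl group and one hydrogen and is double-bonded to N5, which bears the formal positive charge. N4 is the terminal nitrogen with the formal negative charge. In the other partner C6 and C1 are the two doubly bonded carbons of a three-membered ring, and a methylene closes that ring. In the product both formal charges are gone.

C3-N5 drops to a single bond. C6-C1 drops to a single bond. The three-membered carbon ring is still there in the product and has two atoms in common with a second ring, so the product is bicyclic. The whole change in one line: `C[CH:3]=[N+:5]=[N-:4].C1[CH:6]=[CH:1]1>>C[C@@H:3]1[N:5]=[N:4][C@@H:1]2C[C@H:6]12`.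

At the saddle point the reacting atoms C3, N5, N4, C1 and C6 form a ring of five atoms. The saddle point and the minima on both sides were optimised at B3LYP-D3(BJ)/def2-SVP in the gas phase. The other two levels are single points on those same structures.

Questions for myself. How high is the barrier at the geometry's own level? What does each of the other two levels give for the same saddle point? How far apart are the reaction energies? By how much does each single-point level shift the barrier?

Convention before any energy: energies are given in electronic energy at B3LYP-D3(BJ)/def2-SVP in the gas phase, unless something else is named, and a barrier is counted from the separated molecules.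

Barriers: keeping the structures of the saddle point and of the minima on both sides as B3LYP-D3(BJ)/def2-SVP gave them, the barrier in electronic energy above the separated molecules in the gas phase is 4.7 kcal/mol at B3LYP-D3(BJ)/def2-SVP, 6.0 kcal/mol at M06-2X/6-31G(d) and 7.3 kcal/mol at ωB97X-D/def2-SVP.

Reaction energies next, same order of levels. At the geometry's own level the calculation finds a reaction energy in electronic energy between the separate, relaxed molecules of the two sides at B3LYP-D3(BJ)/def2-SVP in the gas phase that comes to -61.2 kcal/mol. The next level has a reaction energy in electronic energy between the separate, relaxed molecules of the two sides at M06-2X/6-31G(d)//B3LYP-D3(BJ)/def2-SVP in the gas phase that comes to -69.5 kcal/mol. The third comes out with a reaction energy in electronic energy between the separate, relaxed molecules of the two sides at ωB97X-D/def2-SVP//B3LYP-D3(BJ)/def2-SVP in the gas phase that comes to -68.4 kcal/mol.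

Now the shifts in the barrier against the geometry's own level. Set against B3LYP-D3(BJ)/def2-SVP, M06-2X/6-31G(d)//B3LYP-D3(BJ)/def2-SVP raises the barrier, counted from the separated molecules, by 1.3 kcal/mol, both in electronic energy in the gas phase. Set against B3LYP-D3(BJ)/def2-SVP, ωB97X-D/def2-SVP//B3LYP-D3(BJ)/def2-SVP raises the barrier, counted from the separated molecules, by 2.5 kcal/mol, both in electronic energy in the gas phase.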